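Let us put the step on the board: `[H]/[C-:8]=[NH+:2]/C(N)N(C)C[CH3:1]>>CN1C[CH2:1][CH2:8][NH:2]C1N`. We read the left side group by group. C8 carries one hydrogen and a formal negative charge, and it is double-bonded to N2, which carries one hydrogen and a formal positive charge. N2 sits on a carbon that also holds an amino group, a hydrogen and a tertiary nitrogen. That tertiary nitrogen bears a methyl group and an ethyl group. C1 is the terminal carbon of the ethyl group, and H1 is one of its three hydrogens.

Now the right side. The product holds a six-membered ring with two nitrogens in it, and the amino group and the methyl group stand outside that ring. The formal charges of the left side are gone. Reading across, C8-H1 forms, C8-C1 forms, C1-H1 breaks, and C8-N2 drops to a single bond. So two bonds form and one breaks, and H1 moves from C1 to C8. At the transition state C8, C1 and H1 make a ring of three atoms, and C8-N2 lies outside it.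

Three things stay open on our board. Where along the path does the transition state lie? How high is the barrier? And do these bonds change together or one after the other?

A word on bookkeeping: energies are given in electronic energy at B3LYP-D3(BJ)/def2-SVP in the gas phase, unless something else is named, and a barrier is counted from the minimum at the reactant end of the path. Likewise, by bond order is meant the Wiberg bond order in the IAO basis, by charge the IAO charge.

Now we walk the path from the reactant end. Our eyes stay on the three contacts around H1 and C8, namely C8-H1, C8-C1 and C1-H1, each with its distance and its bond order. We stop on the climb and read all three at once. At 51% of the stretch of the path in which the bonds change the electronic energy at B3LYP-D3(BJ)/def2-SVP in the gas phase is 27.2 kcal/mol above the minimum at the reactant end of the path, with C8-H1 at 1.32 Å (bond order 0.41), C8-C1 at 2.32 Å (0.35), C1-H1 at 1.26 Å (0.53).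

Where, then, is the saddle point? The transition state comes at 60% of the stretch of the path in which the bonds change, and judged by how far the bond changes have come, the transition state is late. Its height is the next thing to write down. The climb to this saddle point comes out as a 31.0 kcal/mol barrier in electronic energy above the minimum at the reactant end of the path at B3LYP-D3(BJ)/def2-SVP in the gas phase, with a 37.4 kcal/mol barrier in electronic energy above the minimum at the reactant end of the path at ωB97M-V/def2-TZVP//B3LYP-D3(BJ)/def2-SVP in the gas phase beside it.

What about the sequence of the bond changes? The path runs in one stage. Bond by bond, C8-H1 is half changed at 53% of the stretch of the path in which the bonds change, C8-C1 is half changed at 58% of that stretch, and C1-H1 is half changed at 52% of that stretch. Now we set the new ring bond against the two bonds to H1: at the transition state, C8-C1 is less advanced than C8-H1, and at the transition state, C8-C1 is less advanced than C1-H1.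

We walk on past the saddle point and look again at the same three contacts. At 95% of the stretch of the path in which the bonds change the electronic energy at B3LYP-D3(BJ)/def2-SVP in the gas phase is 4.1 kcal/mol below the minimum at the reactant end of the path, with C8-H1 at 1.09 Å (bond order 0.95), C8-C1 at 2.11 Å (0.82), C1-H1 at 2.27 Å (0.00). At 95% of that stretch the path is not yet at its end: the energy there lies 43.7 kcal/mol above the minimum at the product end of the path. The step as a whole has a reaction energy of -47.8 kcal/mol in electronic energy between the minima at the two ends of the path at B3LYP-D3(BJ)/def2-SVP in the gas phase.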